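At the transition state of the step below, how far has the new carbon-oxygen bond come, and how far has the carbon-chlorine bond gone? The reaction as drawn is `c1(nc2c(cc(Oc3cccc4ccccc43)[c:8]([Cl:5])c2)n1C)C(F)(F)F.c1(cc[c:1](cc1)[O-:6])F>>c1c(F)cc[c:1]([O:6][c:8]2c(Oc3c4c(ccc3)cccc4)cc3n(c(C(F)(F)F)nc3c2)C)c1.[Cl-:5]`. In kind, the step is an attack of an anion at a halogen-bearing aromatic carbon.

Two bonds change in the drawing: C8-O6 forms and C8-Cl5 breaks. The negative charge drawn on O6 in the reactants stands on chloride in the products. O6 is bonded to C1 on both sides of the arrow, and the fluorine sits on the ring carbon opposite C1. The substrate is a fused system: a six-membered carbon ring joined to a five-membered ring that holds two nitrogens. The five-membered ring carries a methyl group on one nitrogen and a trifluoromethyl group on the carbon between the nitrogens. C8 belongs to the carbon ring. One neighbour of C8 bears the naphthyloxy oxygen, and the other bears a hydrogen.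

This leaves several open questions. How long are the two bonds at C8 at the transition state, and what are their bond orders? What does the bond between O6 and C1 show there? Which partner gives up charge? How large is the barrier, and where does the step finish?

Charges and Wiberg bond orders were taken from GFN2-xTB. The substrate has C8-Cl5 at 1.74 Å at the path's start. The saddle point shows C8-O6 measuring 1.67 Å and C8-Cl5 at 1.86 Å in the transition structure. The bond orders there are C8-O6 with a bond order of 0.61 and C8-Cl5 with a bond order of 0.82. The bond from O6 to its ring carbon appears there as C1-O6 with a bond order of 1.13. The product has C8-O6 of length 1.39 Å at the path's end.

The question of charge concerns the two partners at the transition state. There, the 4-fluorophenoxide has given up charge at the transition state, and the substrate has taken up charge at the transition state.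

The energies remain. The origin of both energies and geometries is a neural network potential named OrbMol v2. The zero is the complex of the two partners, in gas-phase free energy (298 K, 1 atm, Grimme's treatment of low modes), except where stated. The calculation yields a barrier that comes to 34.2 kcal/mol. For the step as a whole it finds a -14.5 kcal/mol reaction energy between the path's two minima, the products lying together as one complex. The path started from a single starting conformer. The potential stands in for ωB97M-V/def2-TZVPD. The energy of the saddle point was lowered by three tenths of a kcal/mol, a correction fitted to DFT on like steps.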